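Two new bonds have to be made in `F/[CH:9]=[CH:7]/[CH:1]=[CH:4]/CCC[CH:8]=[CH2:3]>>F[C@H:9]1[CH2:3][C@@H:8]2CCC[C@H:4]2[CH:1]=[CH:7]1`: C4-C8 and C9-C3. No bond breaks outright: C4-C1, C7-C9 and C8-C3 each drop to a single bond, and C1-C7 rises to a double bond. As drawn, from left to right, this step is an intramolecular Diels-Alder reaction.

Reading along the chain from the fluorine end, fluorine sits on C9, C9 is doubly bonded to C7, C7 is joined to C1, and C1 is doubly bonded to C4. From C4 a tether of three methylene groups runs to C8, which is doubly bonded to the methylene end C3. When C4-C8 closes, the tether and these two carbons form a five-membered ring. When C9-C3 closes as well, a six-membered ring of C9, C3, C8, C4, C1 and C7 is complete, and the product is bicyclic. The fluorine stays on C9, now a ring carbon joined to C7, and C9, C8 and C4 are drawn as stereocentres.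

The saddle point and the minima on both sides were optimised at B3LYP-D3(BJ)/def2-SVP in gas phase, and at the saddle point the ring fusion is trans. The levels B3LYP/def2-SVP, PBE0-D3(BJ)/def2-TZVP and ωB97X-D/6-311+G(d,p) enter as single points on those structures. How high is the barrier at the level of the optimisation, and what does each single point give for the same step? Energies are given in electronic energy at B3LYP-D3(BJ)/def2-SVP in the gas phase and a barrier is counted from the reactant at its lowest located minimum, unless something else is named. The closure of the two rings faces a barrier of 23.1 kcal/mol above the reactant at its lowest located minimum, in electronic energy at B3LYP-D3(BJ)/def2-SVP in the gas phase. The first single point yields a barrier of 29.2 kcal/mol above the reactant at its lowest located minimum, in electronic energy at B3LYP/def2-SVP//B3LYP-D3(BJ)/def2-SVP in the gas phase. The same structures then carry a barrier of 22.8 kcal/mol above the reactant at its lowest located minimum, in electronic energy at PBE0-D3(BJ)/def2-TZVP//B3LYP-D3(BJ)/def2-SVP in the gas phase. The last single point comes out with a barrier of 28.5 kcal/mol above the reactant at its lowest located minimum, in electronic energy at ωB97X-D/6-311+G(d,p)//B3LYP-D3(BJ)/def2-SVP in the gas phase.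

How much energy separates the two ends of the path? The step from the open chain to the bicyclic product has a reaction energy that comes to -33.0 kcal/mol between the reactant and the product, each at its lowest located minimum, in electronic energy at B3LYP-D3(BJ)/def2-SVP in the gas phase. The first single point yields a reaction energy that comes to -28.5 kcal/mol between the reactant and the product, each at its lowest located minimum, in electronic energy at B3LYP/def2-SVP//B3LYP-D3(BJ)/def2-SVP in the gas phase. Next comes a reaction energy that comes to -39.0 kcal/mol between the reactant and the product, each at its lowest located minimum, in electronic energy at PBE0-D3(BJ)/def2-TZVP//B3LYP-D3(BJ)/def2-SVP in the gas phase. The series closes with a reaction energy that comes to -37.6 kcal/mol between the reactant and the product, each at its lowest located minimum, in electronic energy at ωB97X-D/6-311+G(d,p)//B3LYP-D3(BJ)/def2-SVP in the gas phase.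

How far does each single-point barrier lie from the barrier of the level at which the structures were optimised? Taking the levels in the same order as before, set against B3LYP-D3(BJ)/def2-SVP, B3LYP/def2-SVP//B3LYP-D3(BJ)/def2-SVP raises the barrier, counted from the reactant at its lowest located minimum, by 6.1 kcal/mol; both barriers are in electronic energy in the gas phase. For the next level, set against B3LYP-D3(BJ)/def2-SVP, PBE0-D3(BJ)/def2-TZVP//B3LYP-D3(BJ)/def2-SVP moves the barrier, counted from the reactant at its lowest located minimum, by 0.3 kcal/mol: the two values count as about the same; both barriers are in electronic energy in the gas phase. For the last, set against B3LYP-D3(BJ)/def2-SVP, ωB97X-D/6-311+G(d,p)//B3LYP-D3(BJ)/def2-SVP raises the barrier, counted from the reactant at its lowest located minimum, by 5.4 kcal/mol; both barriers are in electronic energy in the gas phase.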